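The reaction is `C=[C:5]([C:9](N)=O)/[CH:1]=[CH:8]/C>>C=[C:5]=[CH:1][CH:8](C)[C:9](N)=O`, a single step in which an amide group changes its place on a carbon chain. Barriers are counted from the reactant as the data set optimised it on its own; unless something else is named they are given in electronic energy, in the gas phase, at B3LYP-D3/TZVP. The saddle point and the energies, at B3LYP-D3/TZVP, come from the RGD1 data set, which assigned the saddle point to this reaction with a trained classifier and reports no path followed from it at a DFT level; ours, on the data set's geometries, are the bond orders and charges, at B3LYP-D3(BJ)/def2-SVP. How high is the barrier, and what is the reaction energy?

The solution begins with the drawn structures. In the reactant `C=[C:5](/[CH:1]=[CH:8]/C)[C:9](N)=O` the amide carbon C9 is bonded to C5. C5 also bears a terminal methylene group by a double bond and is joined by a single bond to C1. C1 is doubly bonded to C8, and C8 bears a methyl group. In the product `C=[C:5]=[CH:1][CH:8](C)[C:9](N)=O` C9 is bonded to C8, which has four single bonds, and C5 has two double bonds, one to the methylene group and one to C1. Setting the two pictures side by side gives the bookkeeping. C9-C8 forms. C9-C5 breaks. C5-C1 rises to a double bond. C1-C8 drops to a single bond. The four reacting atoms C9, C5, C1 and C8 make a ring of four at the transition state, with C9 bound to both outer carbons of the three-carbon unit.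

The next question is what such a transition state looks like and what it costs. The forecaster pictured a roughly symmetric bridge, and it thought that both bonds to C9 would be long and weak there. The three-carbon unit was expected to be close to a delocalised allyl fragment, with the amide carbon almost detached from it. The forecaster reasoned that C5 is a trigonal and open carbon, whereas C8 was expected to become tetrahedral and to carry a methyl group, so the forming bond should be the more stretched of the two. On the energy, the forecaster argued that the carbonyl group of the amide could engage both outer carbons of the unit and could tolerate radical or polar character on C9. The forecaster thought that the methyl group on C8 would give some further stabilisation, but it judged that neither group would offer real relief. The forecaster concluded that the barrier should be the one it thought typical of carbon shifts of this kind through such bridged structures.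

For the geometry, the calculation gives a saddle point with lengths of 2.08 Å for C9-C8 and 2.01 Å for C9-C5 at the transition state. On the forming bond: the forecast of 2.30 Å for C9-C8 is 0.22 Å longer than the calculated value. On the breaking bond: the forecast of 2.15 Å for C9-C5 is 0.14 Å longer than the calculated value and counts as a hit.

How much bonding remains around the ring is a matter of bond orders; the charges are IAO charges and the bond orders are of Wiberg's kind, in the IAO basis, at B3LYP-D3(BJ)/def2-SVP on the data set's geometries. The calculation gives C9-C8 with a bond order of 0.42 at the transition state and C9-C5 with a bond order of 0.43. The carbon unit itself shows C5-C1 with a bond order of 1.61 and C1-C8 with a bond order of 1.29. By these bond orders, the unit is less evenly delocalised, and C9 more firmly attached to it, than the forecaster expected. On the position of the saddle point between the two sides: the two forming and breaking bonds have made 50% of their change in bond order on average, and the transition state is central.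

The question of height comes next. The calculation gives an 85.4 kcal/mol barrier in electronic energy at B3LYP-D3/TZVP in the gas phase (above the reactant as the data set optimised it on its own). On this height: the blind forecast of 52.0 kcal/mol for the barrier in electronic energy at B3LYP-D3/TZVP in the gas phase (above the reactant as the data set optimised it on its own) lies 33.4 kcal/mol under the calculated value.

There remains the balance between the two sides. The calculation gives a reaction energy in electronic energy at B3LYP-D3/TZVP in the gas phase (between the molecules of the two sides, each as the data set optimised it on its own) that comes to 13.5 kcal/mol. For the back reaction it gives a reverse barrier of 71.9 kcal/mol in electronic energy at B3LYP-D3/TZVP in the gas phase (above the product as the data set optimised it on its own).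

In short: a barrier of 85.4 kcal/mol in electronic energy at B3LYP-D3/TZVP in the gas phase (above the reactant as the data set optimised it on its own); a reaction energy of 13.5 kcal/mol in electronic energy at B3LYP-D3/TZVP in the gas phase (between the molecules of the two sides, each as the data set optimised it on its own).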